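`CC[C:2]#[N+:8][O-:4].CCC[C:3]#[N:6]`

We start with the ring of five reacting atoms at the saddle point: C2, N8, O4, C3 and N6. Here is the step as drawn: `CC[C:2]#[N+:8][O-:4].CCC[C:3]#[N:6]>>CCC[c:3]1[o:4][n:8][c:2](CC)[n:6]1`. As drawn, from left to right, this step is a 1,3-dipolar cycloaddition of a nitrile oxide to a cyano group.

Let us read the left side atom by atom. In `CC[C:2]#[N+:8][O-:4]`, C2 carries the ethyl group and is triple-bonded to N8; N8 bears the formal plus charge, and O4, bonded to N8, bears the formal minus charge. In `CCC[C:3]#[N:6]`, C3 carries the propyl group and is triple-bonded to N6. On the right side, in `CCC[c:3]1[n:6][c:2](CC)[n:8][o:4]1`, all five atoms belong to one ring and the formal charges are gone. Two bonds form: C2-N6 and O4-C3.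

The saddle point and the minima on both sides were optimised at B3LYP-D3(BJ)/def2-SVP, and each of the other levels on our board is a single point on those geometries. How high is the saddle point, how much energy does the whole step release, and what number does each level put on these two quantities?

Unless something else is named, an energy here is an electronic energy at B3LYP-D3(BJ)/def2-SVP in the gas phase and a barrier is counted from the separated molecules. For the saddle point, the calculation finds a barrier of 10.2 kcal/mol above the separated molecules, in electronic energy at B3LYP-D3(BJ)/def2-SVP in the gas phase. For the whole step, we write down a reaction energy that comes to -55.3 kcal/mol between the separate, relaxed molecules of the two sides, in electronic energy at B3LYP-D3(BJ)/def2-SVP in the gas phase.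

Now we take the other levels one after another, and the next line on the board gives the saddle point a barrier of 13.7 kcal/mol above the separated molecules, in electronic energy at B3LYP/6-31G(d)//B3LYP-D3(BJ)/def2-SVP in the gas phase. The whole step comes out with a reaction energy that comes to -52.2 kcal/mol between the separate, relaxed molecules of the two sides, in electronic energy at B3LYP/6-31G(d)//B3LYP-D3(BJ)/def2-SVP in the gas phase. Going from B3LYP-D3(BJ)/def2-SVP to B3LYP/6-31G(d)//B3LYP-D3(BJ)/def2-SVP, in electronic energy in the gas phase, raises the barrier, counted from the separated molecules, by 3.5 kcal/mol.

The line below it gives the saddle point a barrier of 16.3 kcal/mol above the separated molecules, in electronic energy at M06-2X/def2-TZVP//B3LYP-D3(BJ)/def2-SVP in the gas phase. For the whole step, we note a reaction energy that comes to -54.8 kcal/mol between the separate, relaxed molecules of the two sides, in electronic energy at M06-2X/def2-TZVP//B3LYP-D3(BJ)/def2-SVP in the gas phase. Going from B3LYP-D3(BJ)/def2-SVP to M06-2X/def2-TZVP//B3LYP-D3(BJ)/def2-SVP, in electronic energy in the gas phase, raises the barrier, counted from the separated molecules, by 6.1 kcal/mol.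

The last line on the board gives the saddle point a barrier of 16.1 kcal/mol above the separated molecules, in electronic energy at ωB97X-D/def2-TZVP//B3LYP-D3(BJ)/def2-SVP in the gas phase. The whole step carries a reaction energy that comes to -55.7 kcal/mol between the separate, relaxed molecules of the two sides, in electronic energy at ωB97X-D/def2-TZVP//B3LYP-D3(BJ)/def2-SVP in the gas phase. Going from B3LYP-D3(BJ)/def2-SVP to ωB97X-D/def2-TZVP//B3LYP-D3(BJ)/def2-SVP, in electronic energy in the gas phase, raises the barrier, counted from the separated molecules, by 5.9 kcal/mol.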